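`N#[C:2][CH2:5][NH:1][C:6](N)=[CH2:4]`

What do you see at the reacting atoms of this step, as drawn? You see a cyano carbon, C2, on a methylene carbon, C5, and an amino group on C6, in this reaction: `N#[C:2][CH2:5][NH:1][C:6](N)=[CH2:4]>>N#[C:2][CH2:4]/[C:6](N)=[NH+:1]\[CH2-:5]`. A carbon-carbon bond forms, a carbon-carbon bond breaks, a carbon-nitrogen single bond becomes a double bond and a carbon-carbon double bond becomes a single bond: this step and the other members of its class, steps that start from one molecule, taken from a public data set and computed anew, share this pattern of bonds. In the steps of one class the same bonds change and the same ones share an atom; the members have at most 9 non-hydrogen atoms.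

Now take the reactant, `[CH2:4]=[C:6](N)[NH:1][CH2:5][C:2]#N`, atom by atom. What is this molecule? It is an open chain with a cyano group at one end. The methylene carbon C5 carries that cyano group and is also bonded to N1, a nitrogen with one hydrogen. N1 leads on to C6, and C6 bears the amino group and a terminal methylene carbon, C4, joined to it by a double bond. You therefore have two methylene carbons in the molecule, C5 and C4, one on each side of N1 and C6.

Which bonds change? C5-C2 breaks and C4-C2 forms, so the cyano group leaves C5 and stands on C4. C6-C4 drops to a single bond.

What is new in the product, `[CH2-:5]/[NH+:1]=[C:6](/N)[CH2:4][C:2]#N`? C4 is now a methylene carbon between the cyano group and C6. The double bond at C6 now runs to N1, which bears one hydrogen and a formal positive charge. C5 is a methylene end with a formal negative charge, bonded to N1 alone.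

The two barriers are taken from the minimum at the reactant end of the path; one level serves throughout, B3LYP-D3(BJ)/def2-SVP, for geometries and harmonic frequencies too; free energies are for an ideal gas at 1 atm, 298.15 K; in this class one molecule passes through the saddle point. A free energy of activation holds more than the electronic barrier: the changes in zero-point energy and thermal enthalpy, and the entropy change times minus the temperature. For this step the calculation gives 44.0 kcal/mol in electronic energy and 43.1 kcal/mol in free energy: its correction is -0.9 kcal/mol. Among 36 steps of this class the correction runs from -3.8 kcal/mol to -0.8 kcal/mol in four cases of five, with -2.3 kcal/mol as its median; the step told here lies inside that range. A margin of 1.5 kcal/mol around the electronic barrier less 2.3 kcal/mol took in at least four in five of these steps: keep it for a further step. What the median correction gives here, 41.7 kcal/mol, misses the computed 43.1 kcal/mol by 1.4 kcal/mol: inside the margin.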